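`C/[N:12]=[C:1](/C)[N:8]=[C:2]=O>>C[N:12]1[N:8]2[C:2](=O)[C@:1]21C` is the first reaction and `c1n[cH:6][cH:4][cH:11][cH:3]1>>C1=[N+]=[CH:6][CH2:4][C-:11]=[CH:3]1` is the second reaction. Which of the two barriers stands higher in free energy, that of the isocyanate chain closing to a bicycle or that of the hydrogen shift on the pyridine ring, and how does their distance there compare with their distance in electronic energy?

I start with the first reaction. I read the reactant, `C/[N:12]=[C:1](/C)[N:8]=[C:2]=O`, atom by atom. A methyl group sits on N12. N12 is double-bonded to C1. C1 carries a second methyl group and a single bond to N8. N8 opens an isocyanate group: it is double-bonded to C2, and C2 is double-bonded to an oxygen. I see a chain, with no ring and no formal charge. Four atoms carry labels: N12, C1, N8 and C2.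

Now the product, `C[N:12]1[N:8]2[C:2](=O)[C@:1]21C`. C1-C2 forms. N8-N12 forms. Two bonds form, and none breaks. C1-N12 drops to a single bond. N8-C2 drops to a single bond. The oxygen keeps its double bond to C2. I check the valences. C1 now holds N12, N8, C2 and its methyl group, four single bonds. N8 holds C1, C2 and N12. N12 holds its methyl group, C1 and N8. The count works. The product has two rings of three atoms each. One ring holds two nitrogens and a carbon. The other holds a nitrogen, the carbonyl carbon and the same quaternary carbon. C1 and N8 belong to both rings. C1 has become a stereocentre, marked in the drawing. At the transition state the reacting atoms form a ring of four atoms. Both methyl groups stand outside the change. Each of their hydrogens stays on its carbon.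

I turn to the second reaction. The reactant, `c1n[cH:6][cH:4][cH:11][cH:3]1`, is pyridine: a ring of six atoms, five carbons and one nitrogen, each carbon with one hydrogen. I walk round from the nitrogen. C6 is next to it. Then C4, then C11, then C3, then an unlabelled carbon that joins the nitrogen again. C11 is the carbon across the ring from the nitrogen. H11 is the hydrogen on C11. In the product, `C1=[N+]=[CH:6][CH2:4][C-:11]=[CH:3]1`, the former H11 is on C4. C11-H11 breaks. C4-H11 forms. One bond breaks and one forms. C4 now bears two hydrogens and four single bonds. C11 bears none, and it carries a formal negative charge. The ring bonds are redrawn around these two carbons. C11-C4 drops to a single bond. C6-C4 drops to a single bond. C11-C3 rises to a double bond. The nitrogen is drawn with a formal positive charge and two double bonds, one to C6 and one to the unlabelled carbon. The ring of six atoms is kept. At the transition state three of the five named atoms form a ring: C11, H11 and C4. A bond that changes lies outside it.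

Where are the two alike? Each molecule has nitrogen beside unsaturated carbon. Each starts with no formal charge. Each keeps all its atoms in one molecule. Where do they part? The chain has an oxygen and two methyl groups, and pyridine has neither. The chain ends with two rings, and pyridine keeps the ring it has. The bicycle is drawn without formal charges, and the shifted pyridine is drawn with a plus and a minus. In the chain the new bonds join carbon to carbon and nitrogen to nitrogen. In pyridine the new bond joins carbon to hydrogen. Reading both drawings side by side, in the second reaction a hydrogen is among the atoms whose bonds form or break, in the first reaction none is; both start from one molecule and end as one.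

All barriers here stand at ωB97M-V/def2-TZVP on geometries from B3LYP-D3(BJ)/def2-SVP in the gas phase; each barrier is counted from the minimum at the reactant end of the path. Zero-point and thermal terms come from a frequency calculation at B3LYP-D3(BJ)/def2-SVP, at 298.15 K. For the first reaction, in kcal/mol: 94.0 in electronic energy, 91.9 with zero-point energy, 91.4 as an enthalpy, 92.9 as a free energy (harmonic, 1 atm), 92.7 as a free energy (low modes after Grimme, 1 M). The second reaction's barrier in kcal/mol: electronic energy 94.8; with zero-point energy 90.4; enthalpy 90.7; free energy (harmonic, 1 atm) 89.5; free energy (low modes after Grimme, 1 M) 89.6. From 1 atm to 1 M neither free-energy barrier moves: in each reaction one species becomes one saddle point. Apart from the standard state, the last step moves the first reaction's barrier by about -0.2 and the second's by about 0.0 kcal/mol: the low modes' treatment after Grimme.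

Back to my question about the ring closure and the hydrogen shift: the two barriers, within 1.0 kcal/mol of each other in electronic energy, lie 3.1 kcal/mol apart in free energy (low modes after Grimme, 1 M), the first reaction's the higher. With the isocyanate chain and its two new ring bonds in mind, the first reaction's zero-point step, -2.1 kcal/mol, lies between the first and the last tenth of the 2,894 reactions from one molecule with no hydrogen among the atoms whose bonds form or break, whose changing bonds close a ring of four: median -1.9, first and last tenth -3.3 and -0.8 kcal/mol. Pyridine hands a hydrogen from one ring carbon to its neighbour, and among the 830 reactions from one molecule, where a hydrogen goes from carbon to carbon, the zero-point step has a median of -3.7 and its first and last tenth at -5.2 and -2.7 kcal/mol: the second reaction's, -4.4 kcal/mol, lies between these two tenths. Next I put the isocyanate closure beside the pyridine shift again: with zero-point energy the second reaction's barrier changes by -4.4 and the first reaction's by -2.1 kcal/mol: the lower step, by 2.3 kcal/mol, is the second reaction's. I count the bonds to hydrogen off the drawings, six in the two methyl groups of the isocyanate and five around pyridine, and the first reaction has six modes above 2,500 cm-1 in the reactant and six at the saddle point; the second has five and four; in both the first count equals the number of bonds to hydrogen atoms; in the second reaction one bond to hydrogen breaks, C11-H11, and one such mode is missing at the saddle point; in the first reaction none breaks and none is missing. Keeping the moving hydrogen of pyridine in view, of the two zero-point steps the modes above 2,500 cm-1 give 0.0 in the first reaction and -4.8 kcal/mol in the second, 4.8 kcal/mol apart, the lower in the second reaction; all other modes together give -2.1 in the first and +0.4 kcal/mol in the second. My pair puts a closure among carbon and nitrogen atoms beside a hydrogen shift, and the zero-point step is the lower where a hydrogen is among the atoms whose bonds form or break, as in 79 of 100 pairs of this kind. The modes above 2,500 cm-1 are the stretches of the bonds to hydrogen; in the second reaction the hydrogen whose bond breaks has no such stretch at the saddle point, and that stretch's zero-point energy comes off the barrier.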